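The bonds to make and break come straight off the drawing: `O=C[C:2]1=[C:9](c2ccccc2)[CH2:6][N:4]=[N:8][CH2:3]1>>O=C[C:2]([C:9](c1ccccc1)=[CH2:6])=[CH2:3].[N:4]#[N:8]`. C6-N4 and C3-N8 break, and those are the two single bonds that tie the nitrogens to carbon. No new link between atoms appears anywhere in the products; what gets made is extra bond order on links that already exist. C6-C9 rises to a double bond, C2-C3 rises to a double bond, and N8-N4 rises to a triple bond. C9-C2 drops to a single bond.

Walk round the reactant `O=C[C:2]1=[C:9](c2ccccc2)[CH2:6][N:4]=[N:8][CH2:3]1` atom by atom, as on a whiteboard. It is a six-membered ring made of C2, C9, C6, N4, N8 and C3, with C3 bonded back to C2. C2 carries the aldehyde group and C9 carries the phenyl group. C6 and C3 are the two methylene carbons, each bonded to one ring nitrogen: C6 to N4, C3 to N8. N4 and N8 are joined by a double bond and carry no hydrogen. Nothing in the drawing bears a formal charge.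

The ring comes apart into two products. N4 and N8 leave as a molecule of nitrogen, `N#N`. The four ring carbons stay behind as the open diene `[CH2:3]=[C:2](C=O)[C:9](=[CH2:6])c1ccccc1`. In that diene C6 and C3 are the methylene ends, while C2 and C9 are the inner carbons, still bonded to each other. The aldehyde and phenyl groups stay on the carbons that held them in the ring, and none of their bonds appears among the ones that change. How high is the pass between the cyclic reactant and the diene?

Each number in a solvent rests on single points at the gas-phase geometries, in electronic energy at B3LYP-D3(BJ)/def2-SVP, and is set against the gas phase; the barrier is counted from the minimum at the reactant end of the path; up to 0.5 kcal/mol counts as about the same. The calculation gives this step a barrier of 10.7 kcal/mol in the gas phase. In acetonitrile the conductor-like model raises the barrier by 2.2 kcal/mol and SMD raises it by 3.3 kcal/mol. In toluene the conductor-like model raises the barrier by 1.2 kcal/mol and SMD raises it by 1.8 kcal/mol. Of the two solvents in the conductor-like model, acetonitrile gives the higher barrier, by 1.0 kcal/mol. Charges are IAO charges. The labelled atoms are the ring carbons C2, C3, C6 and C9 and the ring nitrogens N4 and N8 as drawn: C6-N4 and C3-N8 break, C6-C9 and C2-C3 rise to double bonds, N8-N4 rises to a triple bond, and C9-C2 drops to a single bond. At the transition state the labelled atoms bear about as much charge, signs aside, as at the reactant end of the path. Of every 100 steps computed alike whose labelled atoms bear about as much charge, signs aside, at the transition state, acetonitrile in the conductor-like model lowers the barrier in 51, leaves it about the same in 33 and raises it in 16: this step is one of the 16 with the higher barrier; in SMD acetonitrile raises this step's barrier.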